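The reaction as drawn: `c1c2c(nc(o2)/[CH:1]=[CH:9]/C(=O)O)ccc1C.[CH:7]1=[CH:4]C[CH:2]=[CH:6]1>>[C@@H:9]1([C@@H:2]2[CH:6]=[CH:7][C@@H:4](C2)[C@@H:1]1c1nc2c(o1)cc(C)cc2)C(O)=O`.

The forecaster reasoned first that the cyclopentadiene would come locked in its reactive shape and would pay little for distortion. It reasoned that the carboxylic acid group and the fused ring would act as two acceptors and lower the alkene's acceptor orbital, which should help the reaction. The forecaster argued that a substituent at each end of the alkene would add some cost. The forecaster reasoned that attractive contacts within the bound pair would be partly given up, and that this would raise a barrier counted from that pair. The forecaster inferred a figure for the barrier from these points.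

The harder question, to the forecaster, was how the two new bonds would compare at the saddle point. The two substituents would pull in opposite directions, in the forecaster's view. The forecaster reasoned that forming C9-C2 would put electron density and radical character on C1, where the fused ring with its imine-like nitrogen could spread it. Forming C1-C4 would instead put that density on C9, where the carboxylic acid group could stabilise it, the forecaster argued. The forecaster judged that the ring would offer the larger conjugated system, and that C1 would be the more heavily loaded end of the alkene. It concluded that C9-C2 should be the shorter bond at the saddle point and C1-C4 the longer.

As drawn, the step is a Diels-Alder reaction.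

In the drawn structures, C1-C4 and C9-C2 form. C1-C9, C4-C7 and C6-C2 each drop to a single bond, and C7-C6 becomes a double bond.

Coordinates and energies are those of the neural network potential OrbMol v2. The potential was fitted to ωB97M-V/def2-TZVPD. A small network trained on related steps at the potential's target DFT level corrected both geometries and energies. Barriers count from the partners' complex, in gas-phase electronic energy.

For the step as drawn, the calculation yields a 16.6 kcal/mol barrier. The blind forecast of 16.0 kcal/mol for the barrier turned out 0.6 kcal/mol too low. On the product side stands a -21.7 kcal/mol reaction energy, from one end of the path to the other. The start is one located arrangement of the partners, in one conformer, which need not be the lowest.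

Next come the bonds themselves, and the charges and the Wiberg bond orders are from GFN2-xTB. The alkene part of the saddle point has C1-C9 with a bond order of 1.41 at the saddle. The diene part has C4-C7 with a bond order of 1.44, C7-C6 with a bond order of 1.42 and C6-C2 with a bond order of 1.45. The two new bonds appear as C1-C4 with a bond order of 0.32 and C9-C2 with a bond order of 0.32.

Now the lengths of those new bonds. The product has C1-C4 measuring 1.57 Å at the path's product end and C9-C2 at 1.57 Å at the path's end. The saddle point has a C1-C4 distance of 2.18 Å. The forecast of 2.32 Å for C1-C4 ended up 0.14 Å too long. The other forming bond shows C9-C2 at 2.21 Å in the transition state. The guess of 2.14 Å for C9-C2 was 0.07 Å too short.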